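`C/[CH:9]=[CH:7]/[CH2:1][B:8](C)C`

In the reactant, B8 carries two methyl groups and is bonded to the methylene carbon C1, C7 and C9 share the double bond, and C9 bears a methyl group. The step as drawn is `C/[CH:9]=[CH:7]/[CH2:1][B:8](C)C>>C[C@H:9]([CH:7]=[CH2:1])[B:8](C)C`. In the product B8 is bonded to C9, next to that methyl group, and C1 is the terminal carbon of the alkene. Reading the two sides against each other, B8-C9 forms and B8-C1 breaks, C1-C7 rises to a double bond and C7-C9 drops to a single bond. The step drawn here, read from left to right, is a 1,3-borotropic shift of an allylboron compound.

From the structures one would expect B8 to bridge C1 and C9 across the allyl unit. The forecaster reasoned that the vacant orbital on boron would overlap with the allyl system as the old bond stretched. It argued that boron would slide across the allyl group and would not dissociate into ionic or radical fragments. The forecaster inferred that the two bond changes would be coupled through the allyl system, so neither should lead the other and the path should run in a single stage. The forecaster reasoned that the methyl group on C9 would make the new bond weaker and the terminal alkene less stabilized, so the product should lie above the reactant. That slope should shift the transition state only mildly, so the bridge should stay roughly symmetric and the transition state should be central. The forecaster judged the intrinsic barrier low, and it thought the mild climb would raise it a bit.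

What follows is electronic energy at B3LYP-D3(BJ)/def2-SVP in the gas phase wherever nothing else is named, with each barrier counted from the minimum at the reactant end of the path. By bond order is meant the Wiberg bond order in the IAO basis, by charge the IAO charge.

Where along the path does the transition state lie? The transition state comes at 64% of the stretch of the path in which the bonds change. Around boron, the two bonds to watch are B8-C9 and B8-C1: at 64% of the stretch of the path in which the bonds change the electronic energy at B3LYP-D3(BJ)/def2-SVP in the gas phase is 15.3 kcal/mol above the minimum at the reactant end of the path, with B8-C9 at 1.76 Å (bond order 0.65), B8-C1 at 1.92 Å (0.52). The calculation gives a barrier in electronic energy above the minimum at the reactant end of the path at B3LYP-D3(BJ)/def2-SVP in the gas phase that comes to 15.3 kcal/mol, and beside it stands a barrier in electronic energy above the minimum at the reactant end of the path at ωB97M-V/def2-TZVP//B3LYP-D3(BJ)/def2-SVP in the gas phase that comes to 12.8 kcal/mol. On the height of the barrier, the blind forecast of 15.0 kcal/mol for the barrier in electronic energy above the minimum at the reactant end of the path at B3LYP-D3(BJ)/def2-SVP in the gas phase lies 0.3 kcal/mol under the calculated value and counts as a hit. The blind forecast that the transition state would be central holds: judged by how far the bond changes have come, the transition state is central.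

Do B8-C9 and B8-C1 change together or one after the other? B8-C9 reaches half of its change at 54% of the stretch of the path in which the bonds change, and B8-C1 reaches half of its change at 64% of that stretch. The blind forecast that the two bonds would change together along the path has the numbers leaning against it: they put B8-C9 ahead of B8-C1, though not by enough on every measure for a firm call. For the shape of the path, the forecast that the path would run in one stage holds: the path has a single stage.

The atoms to look at next are again B8, C9 and C1. At 99% of the stretch of the path in which the bonds change the electronic energy at B3LYP-D3(BJ)/def2-SVP in the gas phase is 6.8 kcal/mol above the minimum at the reactant end of the path, with B8-C9 at 1.59 Å (bond order 0.92), B8-C1 at 2.63 Å (0.13). At 99% of that stretch the path is not yet at its end: the energy there lies 3.2 kcal/mol above the minimum at the product end of the path. The step has a 3.6 kcal/mol reaction energy in electronic energy between the minima at the two ends of the path at B3LYP-D3(BJ)/def2-SVP in the gas phase.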